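I start with the ring of `C[C:5]1=[CH:7][CH2:4][S:9](=O)(=O)[CH2:8][CH:10]=[C:6]1CC#N`. The ring has seven atoms, and S9 is one of them, carrying two oxygens. Its ring neighbours are C4 and C8, both methylene carbons. C4 is bonded to C7, and C8 to C10. C7 is double-bonded to C5, and C10 to C6. C5 bears a methyl group. C6 bears a methylene group that carries the cyano group. So the two sides of the sulfur differ, though only two atoms beyond C4 and C8. Now the whole step: `C[C:5]1=[CH:7][CH2:4][S:9](=O)(=O)[CH2:8][CH:10]=[C:6]1CC#N>>C/[C:5]([CH:7]=[CH2:4])=[C:6](\CC#N)[CH:10]=[CH2:8].O=[S:9]=O`. As drawn, from left to right, this step is a cheletropic loss of sulfur dioxide from a 2,7-dihydrothiepine 1,1-dioxide to a hexa-1,3,5-triene whose middle double bond is cis along the chain. In the triene that forms, the chain runs cis through the middle double bond, so the two other groups on that bond, one of them a methyl group, stand cis to each other; whether the bond is labelled E or Z depends only on the priority ranks of its groups.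

I count two bonds that must break: C4-S9 and C8-S9. In the carbon chain, C4-C7, C5-C6 and C10-C8 each rise to a double bond. C7-C5 and C6-C10 each drop to a single bond. Do the two sulfur bonds stretch alike? Does anything stop between ring and triene?

I take the ring as my baseline. It has C4-S9 at 1.85 Å at the reactant end of the path and C8-S9 at 1.85 Å. Now the saddle point, with a single imaginary frequency of 251i cm-1. There, C4-S9 at the transition state, 2.50 Å, is longer than C8-S9, 2.28 Å. To judge the progress of each bond, I note that the bond orders are of Wiberg's kind, in the IAO basis and the charges are IAO charges, at B3LYP-D3(BJ)/def2-SVP. At this point, the bond order of C8-S9 at the transition state, 0.31, is larger than that of C4-S9, 0.20. C4-S9 has covered 73% of the way to its product bond order at the transition state, and C8-S9 has covered 59% of the way to its product bond order. The two breaking bonds have made 66% of their change in bond order on average, and the saddle point is late. Is there a stopping point? Along the path the bonds change in one stage.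

Which way does charge move as sulfur departs? S9 starts with 1.91 e on S9 at the reactant end of the path and then carries 1.47 e on S9 at the transition state.

Now the height. The setting, unless another is named: electronic energy, ωB97X-D/def2-SVP//B3LYP-D3(BJ)/def2-SVP, the gas phase, with a barrier measured from the minimum at the reactant end of the path. The climb comes out as a 33.0 kcal/mol barrier above the minimum at the reactant end of the path, in electronic energy at ωB97X-D/def2-SVP//B3LYP-D3(BJ)/def2-SVP in the gas phase. Where does the step end? The calculation finds a reaction energy that comes to 19.8 kcal/mol between the minima at the two ends of the path, in electronic energy at ωB97X-D/def2-SVP//B3LYP-D3(BJ)/def2-SVP in the gas phase.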